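Study notes on one step: `CCC[C:3](CCC)=[C:9]=O.C[C:8]#[CH:5]>>CCC[C:3]1(CCC)[C:9](=O)[C:8](C)=[CH:5]1`.

First thought on seeing these structures: the central ketene carbon C9 should be the electrophilic site. The forecaster thought the methyl-bearing carbon C8 should attack it first because C8 should best stabilise positive charge, but that reasoning is mistaken: attack by C8 would put the positive charge on C5, not on C8. The forecaster expected the bond between C5 and C3 to lag well behind.

The step drawn here, read from left to right, is a [2+2] cycloaddition of a ketene with an alkyne to a cyclobutenone. Partner A is `CCC[C:3](=[C:9]=O)CCC`, which bears C3 and C9, and partner B is `[CH:5]#[C:8]C`, which bears C5 and C8. As drawn, C3 carries the two propyl groups, C8 the methyl group and C5 a hydrogen. Two new bonds are drawn, C3-C5 and C9-C8. C3-C9 drops to a single bond, and C8-C5 goes from triple to double in the drawing. The product is drawn with a four-membered ring that holds the carbonyl group.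

Now back to the expectations for the climb. The forecaster reasoned that alkynes should react less readily than alkenes toward ketenes because their carbons must rehybridise. The alkyne was thought to be only modestly nucleophilic. The two propyl groups on C3 should make it harder for C5 to reach that carbon. They should also leave C9 somewhat less electrophilic. The forecaster concluded that all of this should make for a demanding barrier. For the geometry, the forecaster pictured C9-C8 as the advanced bond and C3-C5 as still long. The forecaster weighed the exothermic bond making against the barrier and the one unfinished bond and concluded that the transition state should be central overall.

Now the calculation. The optimised saddle point has a single imaginary frequency of 126i cm-1. How long are the new bonds there? The structure shows C3-C5 measuring 2.69 Å at the transition state; the forecast of 2.60 Å for C3-C5 is 0.09 Å shorter than the calculated value and counts as a hit.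

The other new bond comes next, with C9-C8 measuring 1.67 Å: the forecast of 2.00 Å for C9-C8 is 0.33 Å longer than the calculated value. The path ends with C3-C5 measuring 1.54 Å at the product end of the path and C9-C8 measuring 1.50 Å.

Lengths alone leave open how far the bonding has come, so I turn to electron counts. By bond order is meant the Wiberg bond order in the IAO basis, by charge the IAO charge, at B3LYP-D3(BJ)/def2-SVP. The saddle point carries C3-C5 with a bond order of 0.23 at the transition state and C9-C8 with a bond order of 0.63. The two drawn multiple bonds sit at C3-C9 with a bond order of 1.39 and C8-C5 with a bond order of 2.19. C3-C5 has covered 24% of the way to its product bond order, and C9-C8 has covered 62% of the way to its product bond order. The two forming bonds have made 43% of their change in bond order on average, with a synchronicity of 0.55 at the transition state.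

Where on the path does that put the saddle point? The blind forecast that the transition state would be central holds: the saddle point is central.

The motion through it is worth noting too: of the stretching of the two forming bonds in the imaginary mode, C9-C8 makes up 74%.

Next, the electrons between the partners. Among the frontier orbitals, the gap from the HOMO of partner A to the LUMO of partner B at B3LYP-D3(BJ)/def2-SVP, 7.1 eV, is larger than the gap from the HOMO of partner B to the LUMO of partner A at B3LYP-D3(BJ)/def2-SVP, 6.5 eV. Partner A has taken up 0.20 e of charge at the transition state, and partner B has given up 0.20 e of charge at the transition state.

That leaves the energies. Energies are given in enthalpy at ωB97M-V/def2-TZVP//B3LYP-D3(BJ)/def2-SVP in the gas phase, unless something else is named, and a barrier is counted from the separated molecules. The whole step comes with a -39.6 kcal/mol reaction energy in enthalpy between the separate, relaxed molecules of the two sides at ωB97M-V/def2-TZVP//B3LYP-D3(BJ)/def2-SVP in the gas phase.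

What does reaching the saddle-point geometry cost? The bill for the first molecule is 35.0 kcal/mol of electronic energy to distort partner A into its transition-state shape at B3LYP-D3(BJ)/def2-SVP in the gas phase. The bill for the second is 10.2 kcal/mol of electronic energy to distort partner B into its transition-state shape at B3LYP-D3(BJ)/def2-SVP in the gas phase. Against these two bills stands an electronic interaction energy of -20.4 kcal/mol between the two distorted partners at the transition state at B3LYP-D3(BJ)/def2-SVP in the gas phase. The 35.0 kcal/mol of electronic energy to distort partner A, the 10.2 kcal/mol of electronic energy to distort partner B and the electronic interaction energy of -20.4 kcal/mol between them add up to the barrier of 24.8 kcal/mol in electronic energy above the separated molecules at B3LYP-D3(BJ)/def2-SVP in the gas phase.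

The number to remember for this step is a barrier of 31.1 kcal/mol in enthalpy above the separated molecules at ωB97M-V/def2-TZVP//B3LYP-D3(BJ)/def2-SVP in the gas phase. The blind forecast of 30.0 kcal/mol for the barrier in enthalpy above the separated molecules at ωB97M-V/def2-TZVP//B3LYP-D3(BJ)/def2-SVP in the gas phase lies 1.1 kcal/mol under the calculated value and counts as a hit.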